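Question: for the reaction `[H]/[N:5]=[CH:1]/C=C.C=[CH:4][CH2:3][NH2:9]>>[NH:9]=[CH2:3].C=C[CH:1]([NH2:5])[CH:4]=C`, what does a forecast from the structures alone say about the barrier, the two carbon-carbon distances and the position of the transition state, and what does the calculation give?

The forecaster could see the two reactants, `[H]/[N:5]=[CH:1]/C=C` and `C=[CH:4][CH2:3][NH2:9]`, the two products, `[NH:9]=[CH2:3]` and `C=C[CH:1]([NH2:5])[CH:4]=C`, and the bonds that change. It saw no computed number: no length, no bond order, no energy. The drawn structures say this much. C4-C1 forms and H9-N5 forms. C3-C4 breaks and N9-H9 breaks. C3-N9 rises to a double bond, and C1-N5 drops to a single bond. The reacting atoms H9, N9, C3, C4, C1 and N5 make up a ring of six atoms at the transition state.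

The forecaster reasoned that C4 would have to give up one bond to carbon and take on another at the same vinylic carbon. It thought that the alkene attached to C4 would offer little help. The forecaster pictured the only assistance as coming from the lone pair on N9 and from the hydrogen arriving at N5. For the transfer of an unactivated carbon between neutral closed-shell partners it expected a high barrier. The forecaster argued that the step exchanges like bonds for like, and that the energy change should be small. From this it expected the transition state to be central. It expected the two carbon-carbon distances to be of similar size, and that C4-C1 would be the slightly shorter of the two.

The RGD1 data set reports no path followed from this saddle point at a DFT level; it assigned the saddle point to this reaction with a trained classifier. The saddle point and the energies are the set's: electronic energies at B3LYP-D3/TZVP in the gas phase, each side as the set optimised it, each molecule on its own. Ours, at B3LYP-D3(BJ)/def2-SVP on the set's geometries, are the bond orders (Wiberg, IAO basis) and the IAO charges.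

The geometry comes before the energies. In the optimised saddle point the new carbon-carbon contact appears as C4-C1 at 2.06 Å at the transition state. On this distance, the forecast of 2.00 Å for C4-C1 came out 0.06 Å too short, which counts as a hit. The other carbon-carbon contact in the ring is C3-C4 at 1.87 Å. The forecast of 2.10 Å for C3-C4 came out 0.23 Å too long. The guess that C4-C1 would be the shorter of the two distances did not hold. The hydrogen between the two nitrogen atoms is found with H9-N5 at 1.11 Å and N9-H9 at 1.54 Å.

The bond orders tell how far each bond has changed in this one picture. For the carbon pair: C4-C1 has made 45% of its change in bond order, and C3-C4 has made 42% of its change in bond order. For the hydrogen pair: H9-N5 has made 71% of its change in bond order, and N9-H9 has made 73% of its change in bond order. Setting hydrogen against carbon, H9-N5 is further along than C4-C1 at the transition state, and at the transition state, C3-C4 is less advanced than N9-H9. The two carbon-nitrogen bonds of the ring stand as C3-N9 with a bond order of 1.41 at the transition state and C1-N5 with a bond order of 1.34. Over the whole ring, the four forming and breaking bonds have made 58% of their change in bond order on average, and the analysis assigns a synchronicity of 0.84 at the transition state. As to where the saddle point lies between the two sides, the blind forecast that the transition state would be central holds: the transition state is central.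

Now the energies. Between the two sides the calculation gives a reaction energy that comes to 7.4 kcal/mol. For the way back there is a reverse barrier of 51.4 kcal/mol above the separate products. The forward direction has a barrier of 58.8 kcal/mol above the separate reactants. For that height, the blind forecast of 65.0 kcal/mol for the barrier came out 6.2 kcal/mol too high. A second calculation, at the more reliable ωB97M-V/def2-TZVP//B3LYP-D3(BJ)/def2-SVP and with each molecule at its lowest located minimum, gives this step a forward barrier of 67.1 kcal/mol.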